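Look at what sits on the reacting atoms in this drawing: `C[BH-:1](C)[O+:9]=[CH:4]Cc1cccc(C(F)(F)F)c1>>C[B:1](C)[O:9][CH2:4]Cc1cccc(C(F)(F)F)c1`. As drawn, from left to right, this step is a hydride shift from boron to carbon in the Lewis adduct of a borane and a carbonyl compound.

On the left, B1 carries two methyl groups and the hydrogen H1, and it has a formal negative charge. It is bound to O9, which has the formal positive charge and a double bond to C4. The two formal charges therefore sit on neighbouring atoms. C4 bears one hydrogen of its own and a methylene group, and that methylene leads straight to a benzene ring. The ring carries a trifluoromethyl group meta to the chain, with one ring carbon between the two points of attachment.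

Four atoms take part in the reaction: B1, H1, C4 and O9. B1 and C4 are both bonded to O9, and H1 passes between these two neighbours of the oxygen. The B1-H1 bond breaks and the new H1-C4 bond forms. C4-O9 drops to a single bond. B1-O9 is drawn as a single bond on both sides of the arrow. The methyl groups, the methylene group, the ring and the trifluoromethyl group keep all their drawn bonds.

The product, `C[B:1](C)[O:9][CH2:4]Cc1cccc(C(F)(F)F)c1`, is neutral as drawn, with both formal charges gone. Its new bond is H1-C4, which makes C4 a methylene carbon, and B1 now has three neighbours: its two methyl groups and O9.

Counted from the reactant at its lowest located minimum: electronic energies, gas phase, geometries from B3LYP-D3(BJ)/def2-SVP throughout. This step's barrier reads 11.3 kcal/mol at B3LYP-D3(BJ)/def2-SVP and 10.7 kcal/mol at ωB97M-V/def2-TZVP, a move by -0.6 kcal/mol. In its class, 120 steps computed alike, the same change comes to -1.8 kcal/mol in the median and to between -2.6 kcal/mol and -0.8 kcal/mol in eight of ten: this step lies over the upper end of that span. For a next step of this class computed alike: add the class's median to the barrier at B3LYP-D3(BJ)/def2-SVP and allow for 1.0 kcal/mol: in eight of ten or more of these steps the sum lay that near the barrier at ωB97M-V/def2-TZVP. This step's own sum, 9.5 kcal/mol, misses its barrier at ωB97M-V/def2-TZVP by 1.2 kcal/mol: more than the allowance; without the median added the miss is 0.6 kcal/mol; this step is itself among the 120 steps counted.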